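Which bonds change in `O=[N+]([O-])c1cccc(S[C:2]([O:7][CH2:1][CH:5]=[CH2:6])=[S:8])c1>>O=[N+]([O-])c1cccc(S[C:2](=[O:7])[S:8][CH2:6][CH:5]=[CH2:1])c1`, and how high is the barrier of this step?

The bond S8-C6 has to be made, and the bond O7-C1 has to be broken. As drawn, from left to right, this step is a concerted [3,3] rearrangement of an O-allylic thiono compound to the S-allylic thiolo compound.

Let us go through the drawing patiently, starting with the reactant. Its thiocarbonyl carbon, C2, has three neighbours: S8 through a double bond, O7 through a single bond, and another sulfur through a single bond. That other sulfur leads to a benzene ring, and the ring bears a nitro group meta to it. O7 holds a chain of three carbons. C1 is the methylene group bonded to O7, C5 bears one hydrogen, and C6 is the methylene end of the double bond C5-C6. Beyond these bonds, the chain carries hydrogen alone.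

Now take the changes one side at a time. On the sulfur side, S8-C6 forms and S8-C2 drops to a single bond. On the oxygen side, O7-C1 breaks and C2-O7 rises to a double bond. Within the chain, C5-C6 drops to a single bond and C1-C5 rises to a double bond. At the saddle point, S8, C2, O7, C1, C5 and C6 form a ring of six atoms with the shape of a boat.

What is new in the product, `[CH2:1]=[CH:5][CH2:6][S:8][C:2](=[O:7])Sc1cccc([N+](=O)[O-])c1`, is a carbonyl group at C2 flanked by two sulfurs, and a chain attached through S8, with C1 as its new methylene end.

One level throughout, B3LYP-D3(BJ)/def2-SVP, geometries and harmonic frequencies included; 298.15 K, an ideal gas at 1 atm; in this class one molecule passes through the saddle point; each barrier is taken from the reactant at its lowest located minimum. From electronic to Gibbs free energy a barrier adds three changes: zero-point energy, thermal enthalpy, and entropy times minus the temperature. The electronic barrier of this step, 22.9 kcal/mol, becomes 22.5 kcal/mol in free energy: the correction amounts to -0.4 kcal/mol. Among 236 steps of this class the correction runs from -1.6 kcal/mol to -0.1 kcal/mol in four cases of five, with -0.9 kcal/mol as its median; the step told here lies inside that range. Taking 0.9 kcal/mol off the electronic barrier of each of these steps gave the one in free energy to within 0.8 kcal/mol in at least four cases in five: the margin to keep. On this step the rule predicts 22.0 kcal/mol, the calculation finds 22.5 kcal/mol, 0.5 kcal/mol away, inside the margin.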